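`O=[S@@:7](c1ccccc1)[O:1][CH2:8][C:6](c1ccco1)=[CH2:5]>>O=[S:7](c1ccccc1)([CH2:5][C:6](c1ccco1)=[CH2:8])=[O:1]`

`CCO[C:6](=[CH2:5])[CH2:8][O:1][S@:7](=O)c1ccccc1>>CCO[C:6]([CH2:5][S:7](=O)(c1ccccc1)=[O:1])=[CH2:8]`

Each of the two reactions drawn here, read from left to right, is a [2,3] rearrangement of an allyl sulfinate to an allyl sulfone.

One group is swapped between the two structures: C6 carries a 2-furyl ring in the 2-furyl member and an ethoxy group in the ethoxy member. The rest of the drawing is identical, except that S7 has opposite configurations in the two reactants, which has no bearing on the barriers. In each reactant S7 is bonded to a phenyl ring, a doubly bonded oxygen and O1, and it is drawn as a stereocentre. O1 is bonded to the methylene carbon C8, C8 to C6, and C6 has a double bond to the terminal methylene carbon C5.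

The same bonds change in both reactions: C5-S7 forms and C8-O1 breaks. C5-C6 drops to a single bond, C6-C8 rises to a double bond, and O1-S7 rises to a double bond. At the transition state the reacting atoms S7, O1, C8, C6 and C5 form a ring of five atoms.

The changed group is bonded to C6, the middle carbon of the allyl unit. C6 keeps its three neighbours from reactant to product, and it stands right next to both C5, the atom that takes up the new bond, and C8, the atom that parts from O1. In the 2-furyl member the group is attached through a ring carbon adjacent to the oxygen of a five-membered ring of four carbons and that oxygen. In the ethoxy member it is attached through its oxygen, which carries an ethyl chain. No bond within either group is drawn as changing.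

The products are allyl sulfones. S7 has the phenyl ring, two doubly bonded oxygens, one of them O1, and a single bond to C5. C5 is a methylene carbon between S7 and C6, and C8 is now the terminal methylene carbon.

For either member a barrier is the height above the reactant at its lowest located minimum; a gap is called only where it is larger than 1.0 kcal/mol; all barriers here are electronic energies in the gas phase; the energies at both levels rest on the geometries optimised at B3LYP-D3(BJ)/def2-SVP.

For the 2-furyl member the barrier at B3LYP-D3(BJ)/def2-SVP is 38.3 kcal/mol, for the ethoxy member it is 41.3 kcal/mol, a gap of 3.0 kcal/mol with the 2-furyl member as the lower.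

At B3LYP-D3(BJ)/def2-TZVP the barrier is 32.1 kcal/mol for the 2-furyl member and 34.4 kcal/mol for the ethoxy member; between the two lies a gap of 2.3 kcal/mol, the 2-furyl member being the lower.

Going from B3LYP-D3(BJ)/def2-SVP to B3LYP-D3(BJ)/def2-TZVP, the barrier of the 2-furyl member moves by -6.2 kcal/mol, that of the ethoxy member by -6.9 kcal/mol; the gap, the ethoxy member's barrier less the 2-furyl member's, goes from +3.0 kcal/mol to +2.3 kcal/mol: a move of 0.7 kcal/mol.

For the 69 pairs counted in this class, which 54 reactions make up, the median size of a barrier's move is 6.5 kcal/mol, that of a gap's move 0.7 kcal/mol; 1.1 kcal/mol or less is the move of eight gaps in ten; of the 43 pairs with a called gap at B3LYP-D3(BJ)/def2-SVP the order is the same at B3LYP-D3(BJ)/def2-TZVP for 33, the other way round for none and too close to call for 10; the class's count takes in this pair too.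

When a further pair of the class is taken up, the gap at B3LYP-D3(BJ)/def2-SVP carries over to B3LYP-D3(BJ)/def2-TZVP as it is, within 1.1 kcal/mol in eight cases of ten; a barrier by itself moves by 6.5 kcal/mol in the median, at least twice as far as a gap (0.7 kcal/mol); these numbers leave aside how near either level comes to the truth.

Here the gap moves by 0.7 kcal/mol, which is within the allowance of 1.1 kcal/mol; the pair's order holds: the 2-furyl member has the lower barrier at B3LYP-D3(BJ)/def2-SVP and at B3LYP-D3(BJ)/def2-TZVP.

How often such an estimate holds was counted on some computed cases of the class; for further cases it may hold less often.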